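The question is what the transition state of the step `Cc1cc(F)c[n:2]c1.Clc1ccc([C:7](=[O:9])[O:1][OH:3])cc1>>Cc1cc(F)c[n+:2]([O-:3])c1.Clc1ccc([C:7]([OH:9])=[O:1])cc1` looks like and what it costs.

The forecaster could see the structures, the bonds that change, the level, the medium and what was asked, and it could see no number of the calculation. As drawn, from left to right, this step is an oxidation of a pyridine at nitrogen to its N-oxide by a peracid. Partner A is `Cc1c[n:2]cc(F)c1`, which bears N2, and partner B is `[O:9]=[C:7]([O:1][OH:3])c1ccc(Cl)cc1`, which bears O1, O3, C7, H3 and O9. Partner A has a six-membered ring that holds one nitrogen, with a fluorine and a methyl group each meta to that nitrogen. Partner B has a chlorine para to C7 on its benzene ring. C7 carries O9 as its carbonyl oxygen and is singly bonded to O1, O1 is joined to O3, and O3 bears H3. Reading the drawing across the arrow, N2-O3 and H3-O9 form, O3-H3 and O3-O1 break, O1-C7 rises to a double bond and C7-O9 drops to a single bond.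

The forecaster reasoned that N2 would attack O3 as the peroxide bond broke and H3 moved onto O9. It reasoned that the fluorine should make N2 a poorer nucleophile and that the methyl group should give back only a little. The forecaster expected this to raise the barrier. The forecaster expected the chlorine to work the other way by weakening the peroxide bond, and it judged that the two effects would partly cancel. The forecaster argued that a weak peroxide bond would be exchanged for stronger bonds, and it concluded that the transition state should be early. It reasoned that the hydrogen transfer would lag. H3 should stay on O3 in a bond only slightly stretched, and the new contact H3-O9 should still be long.

Start with the orbitals of the two partners. The gap from the HOMO of partner A to the LUMO of partner B at B3LYP-D3(BJ)/def2-SVP, 5.0 eV, is smaller than the gap from the HOMO of partner B to the LUMO of partner A at B3LYP-D3(BJ)/def2-SVP, 6.2 eV. For the energies, what follows is electronic energy with zero-point energy at ωB97M-V/def2-TZVP on geometries from B3LYP-D3(BJ)/def2-SVP in the gas phase, with each barrier counted from the separated molecules, wherever nothing else is named. The step as a whole comes to a -21.4 kcal/mol reaction energy between the separate, relaxed molecules of the two sides, in electronic energy with zero-point energy at ωB97M-V/def2-TZVP//B3LYP-D3(BJ)/def2-SVP in the gas phase.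

To see what the climb is made of, split it between the partners: the 1.3 kcal/mol of electronic energy to distort partner A, the 32.1 kcal/mol of electronic energy to distort partner B and the electronic interaction energy of -22.1 kcal/mol between them add up to the barrier of 11.3 kcal/mol in electronic energy above the separated molecules at B3LYP-D3(BJ)/def2-SVP in the gas phase. The calculation then gives a 20.9 kcal/mol barrier above the separated molecules, in electronic energy with zero-point energy at ωB97M-V/def2-TZVP//B3LYP-D3(BJ)/def2-SVP in the gas phase. The blind forecast of 17.0 kcal/mol for the barrier in electronic energy with zero-point energy above the separated molecules at ωB97M-V/def2-TZVP//B3LYP-D3(BJ)/def2-SVP in the gas phase came out 3.9 kcal/mol too low.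

The next question is the geometry of the transition state, and the hydrogen comes up for inspection. Partner B brings O3-H3 at 1.01 Å at the reactant end of the path, which stands against O3-H3 at 1.02 Å at the transition state. The forecast of 1.02 Å for O3-H3 came out exactly right, which counts as a hit. For the new contact on the carbonyl oxygen, the optimised path has H3-O9 at 1.01 Å at the product end of the path, set beside H3-O9 at 1.60 Å at the transition state. The forecast of 1.60 Å for H3-O9 came out exactly right, which counts as a hit. The peroxide bond shows O3-O1 at 1.42 Å at the reactant end of the path and O3-O1 at 1.88 Å at the transition state. The link between the ring nitrogen and the transferred oxygen shows N2-O3 at 1.81 Å and N2-O3 at 1.28 Å at the product end of the path.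

Charge and bond order come next: the charges are IAO charges and the bond orders are of Wiberg's kind, in the IAO basis, at B3LYP-D3(BJ)/def2-SVP. Partner A has given up 0.44 e of charge at the transition state, and partner B has taken up 0.44 e of charge at the transition state. On the nitrogen, the calculation sets N2 with a charge of -0.22 e at the reactant end of the path beside N2 with a charge of -0.02 e at the transition state. On the inner peroxide oxygen, it sets O1 with a charge of -0.18 e at the reactant end of the path beside O1 with a charge of -0.40 e at the transition state. Within the peroxide oxygen's two bonds, the bond order of O3-O1 at the transition state, 0.45, is smaller than that of O3-H3, 0.69.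

How far has each bond come? O3-O1 stands at 54% of its change in bond order at the transition state, and N2-O3 stands at 36% of its change in bond order. H3-O9 stands at 24% of its change in bond order, and O3-H3 stands at 1% of its change in bond order. Along the path N2-O3 lags behind O3-O1, and along the path N2-O3 changes before O3-H3. On average the four forming and breaking bonds stand at 29% of their change in bond order at the transition state. The blind forecast that the transition state would be early holds: the transition state is early.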